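`Cl[c:7]1o[cH:3][cH:9][cH:5]1.C[N:4]=[O:6]>>C[N:4]1[C@@:7]2(Cl)O[C@H:3]([CH:9]=[CH:5]2)[O:6]1`

`CC[c:7]1o[cH:3][cH:9][cH:5]1.C[N:4]=[O:6]>>CC[C@@:7]12O[C@@H:3]([CH:9]=[CH:5]1)[O:6][N:4]2C`

The two reactions drawn here belong to one class: read from left to right, each is a hetero-Diels-Alder reaction of a diene with a heterodienophile.

Both the chloro member and the ethyl member take the same partner, nitrosomethane: a methyl group on N4, and N4 joined to O6 by a double bond. Both also use a furan ring as the diene, five atoms in all, with the ring oxygen between C7 and C3, and with C5 and C9 completing the ring. As drawn, the furan has its double bonds at C7-C5 and C9-C3, and its two ends, C7 and C3, are the carbons that react. In both reactions two bonds form: C7-N4 and C3-O6. No bond breaks outright. C7-C5 and C9-C3 each drop to a single bond, C5-C9 rises to a double bond, and N4-O6 drops to a single bond. The one group that is changed stands on C7: chlorine in the chloro member, an ethyl group in the ethyl member. C7 is itself an atom that gains a bond, the one to N4, and C3 carries a hydrogen in both. Each product is a bridged bicycle: a six-membered ring of C7, C5, C9, C3, O6 and N4, with the ring oxygen spanning C7 and C3. The chloro or ethyl group stays on the bridgehead C7, and the methyl group stays on N4.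

No structure is optimised anew for either level: the geometries are those of B3LYP-D3(BJ)/def2-SVP; the kind of energy and the medium stay the same throughout: electronic energy, in the gas phase; no lower barrier is named where the two lie within 1.0 kcal/mol; either member's barrier starts from the separated molecules. At B3LYP-D3(BJ)/def2-SVP, the chloro member has a barrier of 12.4 kcal/mol and the ethyl member one of 11.7 kcal/mol; with 0.7 kcal/mol between the two, the barriers are too close to call. At ωB97M-V/def2-TZVP one finds a barrier of 18.0 kcal/mol for the chloro member and of 16.7 kcal/mol for the ethyl member; between the two lies a gap of 1.3 kcal/mol, the ethyl member being the lower. The barriers move by +5.6 kcal/mol for the chloro member and by +5.0 kcal/mol for the ethyl member between B3LYP-D3(BJ)/def2-SVP and ωB97M-V/def2-TZVP; the ethyl member's barrier less the chloro member's makes a gap of -0.7 kcal/mol before the change and of -1.3 kcal/mol after, a move of 0.6 kcal/mol. With 509 pairs of 516 reactions of this class counted, the sizes of the moves have these medians: 5.1 kcal/mol for a barrier, 0.5 kcal/mol for a gap; for eight of ten gaps the move is 0.9 kcal/mol or less; among the 357 pairs with a called gap at B3LYP-D3(BJ)/def2-SVP the order is the same at ωB97M-V/def2-TZVP for 331, the other way round for 1 and too close to call for 25; this pair is one of those counted. For a further pair of this class, what the gap is at B3LYP-D3(BJ)/def2-SVP serves as the estimate at ωB97M-V/def2-TZVP, and 0.9 kcal/mol is what eight of ten keep within; a single barrier is another matter: its median move, 5.1 kcal/mol, is at least twice the gap's, 0.5 kcal/mol; none of these numbers says how accurate either level is. With 0.6 kcal/mol, the move of this pair's gap lies within the 0.9 kcal/mol that eight of ten keep; the order of the two is too close to call at B3LYP-D3(BJ)/def2-SVP and called at ωB97M-V/def2-TZVP, with the ethyl member the lower.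

How often such an estimate holds was counted on some computed cases of the class; for further cases it may hold less often.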